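Trimethylsilyl member: `O=[C:1]=[CH2:4].C[Si](C)(C)[C:3]#[CH:5]>>C[Si](C)(C)[C:3]1=[CH:5][C:1](=O)[CH2:4]1`

Methoxymethyl member: `O=[C:1]=[CH2:4].COC[C:3]#[CH:5]>>COC[C:3]1=[CH:5][C:1](=O)[CH2:4]1`

As drawn, from left to right, either reaction is a [2+2] cycloaddition of a ketene with an alkyne to a cyclobutenone.

Same in both: the ketene, with carbonyl carbon C1 and methylene end C4, and an alkyne whose triple bond joins C5, which carries a hydrogen, to C3. Two bonds form, C4-C3 and C1-C5, and none breaks as drawn. C4-C1 drops to a single bond; C5-C3, triple in the alkyne, is the double bond of the product. Only one group is changed, the one on C3. In the trimethylsilyl member it is a silicon carrying three methyl groups, bonded to C3 through silicon. In the methoxymethyl member it is a methylene carrying a methoxy group, bonded to C3 through that carbon. Either way the group sits directly on a reacting atom, one that takes on a new bond. Products: cyclobutenones, each ring of four carbons with a ketone carbonyl and one double bond, the changed group still in place on the ring.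

All barriers here are electronic energies from one level, B3LYP-D3(BJ)/def2-SVP; both members' barriers are counted from the separated molecules; no structure is optimised anew in the solvent model: the geometries are the gas-phase ones; a gap is called only where it is larger than 1.0 kcal/mol.

In the gas phase the barrier is 20.3 kcal/mol for the trimethylsilyl member and 22.1 kcal/mol for the methoxymethyl member; the gap is 1.8 kcal/mol, and the lower barrier is the trimethylsilyl member's.

The trimethylsilyl member comes to a barrier of 18.8 kcal/mol in a conductor-like polarizable continuum model of acetonitrile, the methoxymethyl member to one of 20.1 kcal/mol; the gap is 1.3 kcal/mol, and the lower barrier is the trimethylsilyl member's.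

From the gas phase to the conductor-like model of acetonitrile the trimethylsilyl member's barrier moves by -1.5 kcal/mol and the methoxymethyl member's by -2.0 kcal/mol; the methoxymethyl member's barrier less the trimethylsilyl member's makes a gap of +1.8 kcal/mol before the change and of +1.3 kcal/mol after, a move of 0.5 kcal/mol.

With 60 pairs of 53 reactions of this class counted, the median size of a barrier's move is 1.7 kcal/mol, that of a gap's move 0.6 kcal/mol; 1.4 kcal/mol or less holds for eight of ten gaps; of the 50 pairs whose gap is called in the gas phase, the order is kept in the conductor-like model of acetonitrile by 45, turned round by none and too close to call for 5; this pair is among those counted.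

When a further pair of the class is taken up, the gap in the conductor-like model of acetonitrile is usually found within 1.4 kcal/mol of the gap in the gas phase; a barrier by itself moves by 1.7 kcal/mol in the median, at least twice as far as a gap (0.6 kcal/mol); these numbers leave aside how near the continuum model comes to the truth.

The gap of this pair moves by 0.5 kcal/mol, which lies within the 1.4 kcal/mol of eight in ten; and the order stands: the lower barrier is the trimethylsilyl member's in the gas phase and in the conductor-like model of acetonitrile.

How often such an estimate holds was counted on some computed cases of the class; for further cases it may hold less often.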